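How far can the median of a class stand in for one of its members? I want to test that on one case, and I begin with the drawings.

The reactant is `ON[C:5](C[CH2:1][CH2:8][NH2:7])=[O:2]`. I read it as a chain. C5 carries the double bond to O2 and a nitrogen that bears a hydroxyl group. An unlabelled methylene links C5 to C1. C1 is bonded to C8, C8 to N7, and N7 holds H7. The products are `ON[C:5]1([OH:2])C[CH2:1]1` and `[NH:7]=[CH2:8]`. I compare the two sides bond by bond. C1-C5 forms, and with the unlabelled methylene this gives a ring of three carbons in the product. C8-C1 breaks, so C8 and N7 leave as a fragment of their own. N7-H7 breaks and O2-H7 forms: H7 moves from nitrogen to oxygen. C5-O2 drops to a single bond. C8-N7 rises to a double bond. Two bonds form and two break. The reacting atoms form a ring of six atoms at the transition state.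

Now I need a height, and a convention comes with it: unless something else is named, an energy here is an electronic energy at ωB97M-V/def2-TZVP on geometries from B3LYP-D3(BJ)/def2-SVP in the gas phase, and a barrier is counted from the minimum at the reactant end of the path. How high is the climb for this chain? The saddle point stands for a barrier of 84.2 kcal/mol in electronic energy above the minimum at the reactant end of the path at ωB97M-V/def2-TZVP//B3LYP-D3(BJ)/def2-SVP in the gas phase. Where do the products end up? I note a reaction energy of 48.7 kcal/mol in electronic energy between the minima at the two ends of the path at ωB97M-V/def2-TZVP//B3LYP-D3(BJ)/def2-SVP in the gas phase.

Only now do I turn to the relatives. What do the members share?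

What makes these reactions one class: C1-C5 and O2-H7 form, C8-C1 and N7-H7 break, and C8-N7 and C5-O2 change their bond order; one reactant molecule; the RGD1 data set, computed anew at B3LYP-D3(BJ)/def2-SVP. Nothing else is shared by rule. The numbers of the class are counted over 47 of the reactions of this class from the RGD1 data set that we have computed anew, each with a path of our own that joins its two ends.

The anchor is a median barrier of the class of 69.4 kcal/mol in electronic energy above the minimum at the reactant end of the path. Beside it stands a median reaction energy of the class of 20.3 kcal/mol in electronic energy. What does the card say for my case when my case is taken out? Here the class card's estimate of 69.3 kcal/mol for the barrier in electronic energy above the minimum at the reactant end of the path at ωB97M-V/def2-TZVP//B3LYP-D3(BJ)/def2-SVP in the gas phase, made without this reaction, came out 14.9 kcal/mol too low. How does the card do over its own list? The count gives a mean absolute error of 12.1 kcal/mol for the card's own estimate of the barrier in electronic energy (the median of the other members), each member left out in turn.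

The lengths remain. I start with the carbon skeleton. The relatives show a median C8-C1 length of 2.38 Å at the transition states of the class. For my chain, the class card's estimate of 2.38 Å for C8-C1 at the transition state, made without this reaction, came out 0.08 Å too short. The optimised saddle point has C8-C1 measuring 2.46 Å at the transition state. For the closing bond, the class card's estimate of 1.99 Å for C1-C5 at the transition state, made without this reaction, came out 0.20 Å too long, and the structure itself has C1-C5 measuring 1.79 Å at the transition state.

Then the hydrogen. On the nitrogen side the relatives show a median N7-H7 length of 1.08 Å at the transition states of the class and a 90th-percentile N7-H7 length of 1.46 Å. For my case, the class card's estimate of 1.08 Å for N7-H7 at the transition state, made without this reaction, came out 0.06 Å too short. The computed geometry has N7-H7 measuring 1.14 Å at the transition state. On the oxygen side I find a 10th-percentile O2-H7 length of 1.07 Å at the transition states of the class. For this bond, the class card's estimate of 1.57 Å for O2-H7 at the transition state, made without this reaction, came out 0.16 Å too long. The saddle point of my chain has O2-H7 measuring 1.41 Å at the transition state.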